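What does the step `[N-:5]=[N+:6]=[O:3].C1CC([CH:2]=[CH2:9])C1>>C1CC([C@@H:2]2[N:5]=[N:6][O:3][CH2:9]2)C1` join, and what stands at the atoms it joins? The alkene `[CH2:9]=[CH:2]C1CCC1` has its double bond between C2 and C9: C2 bears a cyclobutyl ring and one hydrogen, and C9 is a methylene end with two hydrogens. Its partner `[N-:5]=[N+:6]=[O:3]` is a chain of three atoms, N5, N6 and O3, with no group on any of them, a formal negative charge on N5 and a formal positive charge on N6. The product `C1CC([C@H:2]2[CH2:9][O:3][N:6]=[N:5]2)C1` is one molecule with a five-membered ring, running C2, N5, N6, O3, C9, and drawn with a defined stereocentre at C2. The step drawn here, read from left to right, is a 1,3-dipolar cycloaddition of nitrous oxide to an alkene. Two bonds form: O3-C9 joins the oxygen end of the chain to the methylene end, and N5-C2 joins its nitrogen end to the carbon that bears the cyclobutyl ring. C9-C2 drops to a single bond, and O3-N6 drops to a single bond. On the product side both formal charges are gone. One set of geometries, optimised at B3LYP-D3(BJ)/def2-SVP, serves both levels; a reaction energy is the difference between the separate, relaxed molecules of the two sides; the energies are electronic, in the gas phase. From M06-2X/def2-TZVP to ωB97M-V/def2-TZVP this step's reaction energy goes from -11.2 kcal/mol to -12.8 kcal/mol: the reaction energy shifts by -1.6 kcal/mol. For this class (152 counted steps), the median shift is -2.5 kcal/mol, with eight of ten between -3.0 kcal/mol and -1.8 kcal/mol; among those counted, this step lies over that span. As to a further step of the class, its reaction energy at M06-2X/def2-TZVP less 2.5 kcal/mol stands for the one at ωB97M-V/def2-TZVP, with a margin of 0.7 kcal/mol, that span's farthest reach from its median; that margin is on the change of level alone. Worked on this step, -11.2 kcal/mol less 2.5 kcal/mol makes -13.7 kcal/mol; the calculation at ωB97M-V/def2-TZVP has -12.8 kcal/mol; the difference, 0.9 kcal/mol, is outside the margin.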